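As drawn in `CC/[N:5]=[C:9](\C)[N:8](COC)[C:6](C)=O>>CC[N:5](/[C:9](C)=[N:8]/COC)[C:6](C)=O`, an acetyl group and a methoxymethyl group sit on N8, an ethyl group sits on N5, and a methyl group sits on C9, the carbon that links the two nitrogens. As drawn, from left to right, this step is a 1,3-shift of an acyl group between the two nitrogens of an amidine. C6 is the carbonyl carbon of the acetyl group. In the reactant, N8 has three single bonds, to C6, C9 and the methylene carbon of the methoxymethyl group, and N5 has a double bond to C9. The ether oxygen of the methoxymethyl group stands one carbon away from N8. One bond breaks and one forms: C6-N8 breaks and C6-N5 forms. Between the nitrogens and C9, N8-C9 rises to a double bond and C9-N5 drops to a single bond. In the product `CC[N:5]([C:6](C)=O)/[C:9](C)=[N:8]/COC`, N5 bears the acetyl group beside its ethyl group and has three single bonds, and N8, doubly bonded to C9, has the methoxymethyl group as its one substituent. In this class one molecule passes through the saddle point; level, geometries and harmonic frequencies: B3LYP-D3(BJ)/def2-SVP, gas phase; both barriers count from the reactant at its lowest located minimum. The energy that vibrations keep at absolute zero, the zero-point energy, differs between starting point and saddle point: that difference is added to the electronic barrier. This step's barrier: 31.8 kcal/mol in electronic energy, 29.9 kcal/mol with zero-point energy; the correction is -1.9 kcal/mol. 78 of this class's steps give a median correction of -1.8 kcal/mol; their middle four fifths span -2.1 kcal/mol to -1.4 kcal/mol; the step told here lies inside that range. A margin of 0.4 kcal/mol around the electronic barrier less 1.8 kcal/mol took in at least four in five of these steps: keep it for a further step. Checked on this step itself: 30.0 kcal/mol from the rule, 29.9 kcal/mol from the calculation, a distance of 0.1 kcal/mol, inside the margin.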